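A: Begin with the drawn structures: `C[C@]1(O)[C@@H](O[C@@H]([C@H]1O)CO)c1cc(c2c(ncnn12)N)[C:8]#[CH:2].c1c(ccc(OC)c1)[N:7]=[N+:6]=[N-:5]>>[C@@H]1([C@@](O)(C)[C@H](O)[C@H](O1)CO)c1n2c(c(ncn2)N)c(-[c:8]2[n:7](-c3ccc(cc3)OC)[n:6][n:5][cH:2]2)c1`.

B: Read the labels for me.

A: On the left, C2 is the terminal alkyne carbon and bears the hydrogen. C8 is the other alkyne carbon and bears a fused bicyclic ring with an amino group. That fused ring also carries a five-membered oxygen ring with two hydroxyl groups, a hydroxymethyl group and a methyl group. The azide chain runs N7, N6, N5, and N7 stands on the anisyl ring.

B: And on the right?

A: C2-N5 forms and C8-N7 forms, which closes the triazole ring. N7 carries the anisyl ring, C8 carries the fused ring, and N7 is bonded to C8.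

B: What is the step called?

A: In kind, the step is a cycloaddition of an azide to a terminal alkyne that gives the 1,5-triazole.

B: What would somebody reason from the drawing?

A: The forecaster had the structures, the changing bonds, the method and what was asked, but no number. The forecaster reasoned that the alkyne was not strongly activated. The forecaster judged that the methoxy group changed little. The forecaster argued that bending the azide and the alkyne would be the main cost.

B: What else would go into the barrier?

A: The forecaster expected that losing the contacts between the partners would add to it. The forecaster assumed that conjugation of the alkyne with the aromatic ring would offset part of that. The anisyl ring and the fused ring would have to sit side by side, and the forecaster thought that would add a little.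

B: And the two new bonds?

A: The forecaster reasoned that repulsion at the two substituted centres would keep C8-N7 the longer bond. C2-N5 should be the shorter, since its terminal carbon would be unhindered. The forecaster concluded with one value for the barrier and one length for each new bond.

B: Now the calculation.

A: OrbMol v2 (a neural network potential) supplied the coordinates and energies. The potential approximates ωB97M-V/def2-TZVPD. Energies and geometries both include a correction from a small network taught on similar steps at the potential's target DFT level. The scale is gas-phase electronic energy, from the complex of both partners.

B: How high is the barrier?

A: This step carries an activation barrier of 27.3 kcal/mol. The blind forecast of 24.0 kcal/mol for the barrier lay 3.3 kcal/mol too low. A single arrangement and conformer of the partners was followed, and a lower one may exist.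

B: And the energy of the whole step?

A: The calculation returns a -58.3 kcal/mol reaction energy between the minima at either end.

B: What do the new bonds measure in the product?

A: The optimised product has C2-N5 measuring 1.36 Å at the path's end, with C8-N7 of length 1.36 Å at the product end of the path.

B: Now the saddle point. How far have the bonds changed there?

A: GFN2-xTB gave charges and Wiberg bond orders. The two new bonds show a bond order of 0.34 for C2-N5 at the saddle and a bond order of 0.22 for C8-N7. The alkyne carbons show a bond order of 2.48 for C2-C8. The azide chain shows a bond order of 1.43 for N7-N6 and a bond order of 2.05 for N6-N5.

B: And the lengths at that geometry?

A: The computed saddle point shows a C2-N5 separation of 2.07 Å at the saddle point. The forecast of 2.05 Å for C2-N5 proved 0.02 Å too short. Its other new bond has a C8-N7 separation of 2.18 Å in the transition structure. The guess of 2.25 Å for C8-N7 came out 0.07 Å too long.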